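A: The bonds to settle stand in `C[C:9]1=[C:8](c2ccoc2)[CH2:6]C[CH2:5]1>>C[C:9]1=[CH:5]C[CH:6]=[C:8]1c1ccoc1.[H][H]`: H6-H5 forms, while H6-C6 and C5-H5 break.

B: Where do those hydrogens start?

A: H6 sits on C6 and H5 on C5. Both carbons belong to the five-membered ring of `C[C:9]1=[C:8](c2ccoc2)[CH2:6]C[CH2:5]1`, with one methylene group between them on one side. On the other side lie C8, which carries the furan ring, and C9, which carries the methyl group. C8 and C9 share the one ring double bond of the reactant.

B: And what do the two products look like?

A: The ring keeps its five atoms in `C[C:9]1=[CH:5]C[CH:6]=[C:8]1c1ccoc1`. C6-C8 rises to a double bond, C9-C5 rises to a double bond, and C8-C9 drops to a single bond. The two hydrogens leave as `[H][H]`.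

A: The step drawn here, read from left to right, is a loss of dihydrogen from a five-membered ring (a 1,4-elimination across the ring).

B: How high is the saddle point of that step? What does the step cost between the separate molecules? And how far do those two numbers differ from level to level?

A: The level is B3LYP-D3(BJ)/def2-SVP in the gas phase, the energies are given in electronic energy and a barrier is counted from the reactant at its lowest located minimum, unless something else is named. The saddle point and the minima on both sides were optimised at that level, and every other level here is a single point on those geometries. The calculation gives a 60.8 kcal/mol barrier above the reactant at its lowest located minimum, in electronic energy at B3LYP-D3(BJ)/def2-SVP in the gas phase. For the whole step there is a reaction energy of 32.9 kcal/mol between the separate, relaxed molecules of the two sides, in electronic energy at B3LYP-D3(BJ)/def2-SVP in the gas phase.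

B: What comes out with the same functional in another basis set?

A: That single point yields a 61.1 kcal/mol barrier above the reactant at its lowest located minimum, in electronic energy at B3LYP-D3(BJ)/def2-TZVP//B3LYP-D3(BJ)/def2-SVP in the gas phase. The step carries a reaction energy of 30.0 kcal/mol between the separate, relaxed molecules of the two sides, in electronic energy at B3LYP-D3(BJ)/def2-TZVP//B3LYP-D3(BJ)/def2-SVP in the gas phase. With B3LYP-D3(BJ)/def2-SVP as the reference, B3LYP-D3(BJ)/def2-TZVP//B3LYP-D3(BJ)/def2-SVP moves the barrier, counted from the reactant at its lowest located minimum, by no more than 0.3 kcal/mol, in electronic energy in the gas phase: the two values count as about the same.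

B: Now a second functional, in two basis sets. What does the first of the pair give?

A: The saddle point stands at a 66.0 kcal/mol barrier above the reactant at its lowest located minimum, in electronic energy at M06-2X/6-311+G(d,p)//B3LYP-D3(BJ)/def2-SVP in the gas phase. Next to it comes a reaction energy of 32.9 kcal/mol between the separate, relaxed molecules of the two sides, in electronic energy at M06-2X/6-311+G(d,p)//B3LYP-D3(BJ)/def2-SVP in the gas phase. With B3LYP-D3(BJ)/def2-SVP as the reference, M06-2X/6-311+G(d,p)//B3LYP-D3(BJ)/def2-SVP gives a barrier, counted from the reactant at its lowest located minimum, that is 5.2 kcal/mol higher, in electronic energy in the gas phase.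

B: And the other basis set with that functional?

A: Here the saddle point stands at a 65.6 kcal/mol barrier above the reactant at its lowest located minimum, in electronic energy at M06-2X/def2-TZVP//B3LYP-D3(BJ)/def2-SVP in the gas phase. For the step we have a reaction energy of 31.8 kcal/mol between the separate, relaxed molecules of the two sides, in electronic energy at M06-2X/def2-TZVP//B3LYP-D3(BJ)/def2-SVP in the gas phase. With B3LYP-D3(BJ)/def2-SVP as the reference, M06-2X/def2-TZVP//B3LYP-D3(BJ)/def2-SVP gives a barrier, counted from the reactant at its lowest located minimum, that is 4.8 kcal/mol higher, in electronic energy in the gas phase.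

B: Two levels remain, each with a functional of its own. What does the first of them give?

A: This single point yields a 64.6 kcal/mol barrier above the reactant at its lowest located minimum, in electronic energy at ωB97M-V/def2-TZVP//B3LYP-D3(BJ)/def2-SVP in the gas phase. The step carries a reaction energy of 32.8 kcal/mol between the separate, relaxed molecules of the two sides, in electronic energy at ωB97M-V/def2-TZVP//B3LYP-D3(BJ)/def2-SVP in the gas phase. With B3LYP-D3(BJ)/def2-SVP as the reference, ωB97M-V/def2-TZVP//B3LYP-D3(BJ)/def2-SVP gives a barrier, counted from the reactant at its lowest located minimum, that is 3.8 kcal/mol higher, in electronic energy in the gas phase.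

B: And the last one?

A: The saddle point stands at a 66.4 kcal/mol barrier above the reactant at its lowest located minimum, in electronic energy at ωB97X-D/def2-TZVP//B3LYP-D3(BJ)/def2-SVP in the gas phase. Beside it comes a reaction energy of 34.2 kcal/mol between the separate, relaxed molecules of the two sides, in electronic energy at ωB97X-D/def2-TZVP//B3LYP-D3(BJ)/def2-SVP in the gas phase. With B3LYP-D3(BJ)/def2-SVP as the reference, ωB97X-D/def2-TZVP//B3LYP-D3(BJ)/def2-SVP gives a barrier, counted from the reactant at its lowest located minimum, that is 5.6 kcal/mol higher, in electronic energy in the gas phase.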